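`CCC/[C:4](=[CH:9]/[CH-:5][N+:1](C)=[CH2:3])[CH3:10]`

Two end carbons of the reactant bear on the hydrogen transfer: C10 is a methyl carbon on C4, and C3 is a methylene carbon doubly bonded to N1. C4 also bears a propyl chain and is doubly bonded to C9, a carbon with one hydrogen. N1 also bears a methyl group and carries the formal positive charge, while C5, which links C9 to N1, carries one hydrogen and the formal negative charge. The step as drawn is `CCC/[C:4](=[CH:9]/[CH-:5][N+:1](C)=[CH2:3])[CH3:10]>>CCC[C:4](/[CH:9]=[CH:5]\[N:1](C)[CH3:3])=[CH2:10]`. The step drawn here, read from left to right, is a [1,6] shift of hydrogen from a methyl group, cis to the dipole on the far carbon of the vinyl group, to the methylene end of a vinyl azomethine ylide, giving an N-methyl-1-aminodiene. The hydrogen in question is H10, one of the three on C10. The H10-C10 bond breaks and the H10-C3 bond forms. In the same step, C10-C4 rises to a double bond, C4-C9 drops to a single bond, C9-C5 rises to a double bond, and N1-C3 drops to a single bond. The product bears no formal charge; N1 now carries two methyl groups, and C10-C4 and C9-C5 are the double bonds of its diene. The two barriers are taken from the reactant at its lowest located minimum; one level serves throughout, B3LYP-D3(BJ)/def2-SVP in the gas phase, for geometries and harmonic frequencies too; in this class one molecule passes through the saddle point. Zero-point energy is what a molecule's vibrations keep at absolute zero; a barrier takes in its change from starting point to saddle point. This step's barrier: 7.0 kcal/mol in electronic energy, 5.4 kcal/mol with zero-point energy; the correction is -1.6 kcal/mol. The corrections of 127 counted steps of the class have a median of -1.6 kcal/mol; four fifths lie from -2.1 kcal/mol to -1.2 kcal/mol; the step told here lies inside that range. Expect a further step's barrier with zero-point energy to be its electronic barrier less 1.6 kcal/mol, with a margin of 0.5 kcal/mol, as in at least four of five counted steps of the class. Applied here the rule yields 5.4 kcal/mol, the calculation 5.4 kcal/mol; that leaves 0.0 kcal/mol, which is inside the margin.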